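The reactant end of the path holds a single molecule, `O=[N+]([O-])c1cc[c:8](-[c:5]2[n:6][o:3][c:2](=O)[o:1]2)cn1`. The step as drawn is `O=[N+]([O-])c1cc[c:8](-[c:5]2[n:6][o:3][c:2](=O)[o:1]2)cn1>>O=[C:2]=[O:3].O=[N+]([O-])c1cc[c:8]([N:6]=[C:5]=[O:1])cn1`. As drawn, from left to right, this step is a loss of carbon dioxide from a dioxazolone to an isocyanate (the Lossen type).

Read the reactant atom by atom. A five-membered ring runs from C5 through N6, O3, C2 and O1 back to C5, and C2 also carries a carbonyl oxygen outside the ring. C5 is joined to C8, a carbon of a pyridine ring that bears a nitro group. The product side has two molecules, `O=[C:2]=[O:3]` and `[O:1]=[C:5]=[N:6][c:8]1ccc([N+](=O)[O-])nc1`. Carbon dioxide holds C2, O3 and the carbonyl oxygen. The isocyanate holds C8 bonded to N6, N6 bonded to C5, and C5 bonded to O1. So C8-N6 forms, while C8-C5, N6-O3 and C2-O1 break. The ring holds N6-O3 and C2-O1, and C8-C5 links that ring to the pyridine ring. The nitro group and the rest of the pyridine ring are drawn alike on both sides.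

Unless something else is named, an energy here is an electronic energy at B3LYP-D3(BJ)/def2-SVP in the gas phase, and a barrier is counted from the minimum at the reactant end of the path. By bond order is meant the Wiberg bond order in the IAO basis, by charge the IAO charge. In the calculation the atoms to look at are C8, N6, C2 and O1, and at 2% of the stretch of the path in which the bonds change the electronic energy at B3LYP-D3(BJ)/def2-SVP in the gas phase is 10.9 kcal/mol above the minimum at the reactant end of the path, with C8-N6 at 2.40 Å (bond order 0.01), C8-C5 at 1.50 Å (1.00), N6-O3 at 1.43 Å (0.97), C2-O1 at 1.54 Å (0.81).

Where does the transition state lie? The transition state comes at 41% of the stretch of the path in which the bonds change. The computed profile has a 42.4 kcal/mol barrier in electronic energy above the minimum at the reactant end of the path at B3LYP-D3(BJ)/def2-SVP in the gas phase. Beside it stands a 44.7 kcal/mol barrier in electronic energy above the minimum at the reactant end of the path at ωB97M-V/def2-TZVP//B3LYP-D3(BJ)/def2-SVP in the gas phase.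

How far have the bonds come at that saddle point? Judged by how far the bond changes have come at the transition state, 46% on average (under 40% early, over 60% late), the transition state is central; the per cent of the stretch says where it lies on the way, which is another measure.

Do these bonds change together or one after the other? Along the path C2-O1 changes before C8-N6, and along the path C8-C5 lags behind N6-O3. Along the path the bonds change in one stage. For the two bonds at C8, along the path C8-C5 and C8-N6 change together. Within the ring, C2-O1 is half changed at 18% of the stretch of the path in which the bonds change, and N6-O3 is half changed at 35% of that stretch. At C8, C8-C5 is half changed at 64% of that stretch, and C8-N6 is half changed at 67% of that stretch.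

Now look at C8 and its two partners, N6 and C5: at 97% of the stretch of the path in which the bonds change the electronic energy at B3LYP-D3(BJ)/def2-SVP in the gas phase is 15.0 kcal/mol below the minimum at the reactant end of the path, with C8-N6 at 1.44 Å (bond order 0.94), C8-C5 at 2.00 Å (0.09), N6-O3 at 2.69 Å (0.00), C2-O1 at 2.63 Å (0.01). At 97% of that stretch the path is not yet at its end: the energy there lies 33.8 kcal/mol above the minimum at the product end of the path. The calculation gives a reaction energy in electronic energy between the minima at the two ends of the path at B3LYP-D3(BJ)/def2-SVP in the gas phase that comes to -48.8 kcal/mol.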